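On seeing `C[C:7](=O)[N:9](C)/[CH:8]=[N:2]/c1ccccc1F>>C[C:7](=O)[N:2](c1ccccc1F)/[CH:8]=[N:9]/C`, the forecaster thought of a single move of the acetyl carbon from one nitrogen to the other. The step drawn here, read from left to right, is a 1,3-shift of an acyl group between the two nitrogens of an amidine.

A sceptic asks what such a move would have to pay for. The forecaster reasoned that N2 would be the nucleophile. It thought that N2 would be a moderate one because its lone pair would be shared with the fluorophenyl ring and the carbon-nitrogen double bond, but it was mistaken about the double bond, since an imine nitrogen's lone pair is orthogonal to that π bond. The forecaster argued that C7 would be only a modest electrophile because its amide link to N9 would stabilise it. The geometry should also cost something, with forced angles at C7 and C8. The forecaster assumed that the amide link to N9 would be largely lost at the transition state. The forecaster judged that these costs would make up the height of the barrier.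

What of the shape of that transition state? The forecaster pictured a nearly symmetric exchange with both partial bonds stretched to similar lengths. It expected the forming C7-N2 to be a little longer than the breaking C7-N9. Both should lie beyond a normal single bond and short of a nonbonded contact. The transition state should sit about midway between the two ends of the path.

Each of these claims needs a number of its own, and the geometry comes first. What are the two bonds like when each is whole? The optimised structures have a C7-N9 distance of 1.41 Å at the reactant end of the path and a C7-N2 distance of 1.42 Å at the product end of the path. How stretched is the forming bond in the structure that matters? The optimised transition state has a C7-N2 distance of 1.75 Å at the transition state. The forecast of 1.95 Å for C7-N2 came out 0.20 Å too long. And the bond that is breaking? That structure has a C7-N9 distance of 1.79 Å. The forecast of 1.85 Å for C7-N9 came out 0.06 Å too long, which counts as a hit. Set side by side, C7-N2 at the transition state, 1.75 Å, is shorter than C7-N9, 1.79 Å.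

Is this structure a true saddle point, and what moves in it? The calculation assigns it a single imaginary frequency of 304i cm-1. Of the stretching of the two forming and breaking bonds in the imaginary mode, C7-N9 makes up 60%.

Lengths alone leave open how far the electrons have gone, so bond orders have to be asked for. Here by bond order is meant the Wiberg bond order in the IAO basis, by charge the IAO charge, at B3LYP-D3(BJ)/def2-SVP. The transition state has C7-N2 with a bond order of 0.55 at the transition state and C7-N9 with a bond order of 0.52. The two bonds to C8 stand at N9-C8 with a bond order of 1.52 and C8-N2 with a bond order of 1.36. Measured along the path, C7-N2 has covered 51% of the way to its product bond order, and C7-N9 has covered 53% of the way to its product bond order. At the transition state, C7-N9 and C7-N2 are about equally far along, and the step has a synchronicity of 0.99 at the transition state. The two forming and breaking bonds have made 52% of their change in bond order on average at the transition state. Where, then, does the transition state stand on the path? The blind forecast that the transition state would be central holds: the saddle point is central.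

What happens on the two nitrogens meanwhile? At the reactant end of the path they carry N2 with a charge of -0.32 e at the reactant end of the path and N9 with a charge of -0.15 e. At the transition state they carry N2 with a charge of -0.23 e at the transition state and N9 with a charge of -0.22 e.

That leaves the energy, and any energy needs its terms stated: barriers are counted from the minimum at the reactant end of the path; unless something else is named they are given in enthalpy, in the gas phase, at B3LYP-D3(BJ)/def2-TZVP//B3LYP-D3(BJ)/def2-SVP. What separates the two ends of the path? The step has a reaction energy of 5.3 kcal/mol in enthalpy between the minima at the two ends of the path at B3LYP-D3(BJ)/def2-TZVP//B3LYP-D3(BJ)/def2-SVP in the gas phase. Could the gas phase mislead about the climb? Going from the gas phase to the SMD (solvation model based on density) continuum model of acetonitrile at B3LYP-D3(BJ)/def2-SVP, in electronic energy, moves the barrier, counted from the reactant at its lowest located minimum, by 1.0 kcal/mol, which counts as about the same. Going from the gas phase to the SMD (solvation model based on density) continuum model of toluene at B3LYP-D3(BJ)/def2-SVP, in electronic energy, moves the barrier, counted from the reactant at its lowest located minimum, by 1.0 kcal/mol, which counts as about the same. How much does the height depend on the method chosen? Keeping the structures of the saddle point and of the minima on both sides as B3LYP-D3(BJ)/def2-SVP gave them, the barrier in enthalpy above the minimum at the reactant end of the path in the gas phase is 33.2 kcal/mol at B3LYP-D3(BJ)/def2-SVP, 35.5 kcal/mol at M06-2X/6-311+G(d,p), 35.9 kcal/mol at M06-2X/def2-TZVP, 33.8 kcal/mol at ωB97X-D/def2-SVP and 32.8 kcal/mol at B3LYP-D3(BJ)/def2-TZVP. The blind forecast of 28.0 kcal/mol for the barrier in enthalpy above the minimum at the reactant end of the path at B3LYP-D3(BJ)/def2-TZVP//B3LYP-D3(BJ)/def2-SVP in the gas phase came out 4.8 kcal/mol too low.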